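`O=c1o[cH:3][cH:7][cH:1][c:2]1C(F)(F)F.CC(C)(C)[C:5]#[CH:9]`

On the left stand two molecules. The six-membered ring holds one oxygen, and the carbonyl carbon is bonded to that oxygen. The trifluoromethyl group sits on C2, directly beside the carbonyl carbon, and C1 is the other ring neighbour of C2. C3 is bonded to the ring oxygen on its other side and carries a hydrogen; C7 joins C3 to C1, and both of these carry a hydrogen too. In the alkyne, C5 bears the tert-butyl group and C9 bears a hydrogen.

The reaction as drawn is `O=c1o[cH:3][cH:7][cH:1][c:2]1C(F)(F)F.CC(C)(C)[C:5]#[CH:9]>>CC(C)(C)[C:5]1=[CH:9][C@H:3]2OC(=O)[C@:2]1(C(F)(F)F)[CH:1]=[CH:7]2`. As drawn, from left to right, this step is a Diels-Alder reaction of a 2-pyrone with an alkyne.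

Reading the two sides against each other, C2-C5 and C3-C9 are new bonds, so two bonds form and C5 and C9 link C2 to C3. C1-C7 rises to a double bond, and C2-C1 and C7-C3 drop to single bonds. C5-C9 is drawn triple on the left and double on the right. In the product, C2 still carries the trifluoromethyl group, and C5, with its tert-butyl group, is its new neighbour.

Two conventions come in here. Barriers are counted from the complex of the two partners; unless something else is named they are given in electronic energy, in the gas phase, at B3LYP-D3(BJ)/def2-SVP. The bond orders are of Wiberg's kind, in the IAO basis and the charges are IAO charges.

The atom pairs to look at are C2 with C5 and C3 with C9. At 2% of the stretch of the path in which the bonds change the electronic energy at B3LYP-D3(BJ)/def2-SVP in the gas phase is 15.1 kcal/mol above the complex of the two partners, with C2-C5 at 3.05 Å (bond order 0.03), C3-C9 at 2.42 Å (0.08).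

Where does the transition state lie? The transition state lies at 27% of the stretch of the path in which the bonds change.

How high is it? The climb to it comes to a 26.4 kcal/mol barrier in electronic energy above the complex of the two partners at B3LYP-D3(BJ)/def2-SVP in the gas phase. Beside it stands a 31.1 kcal/mol barrier in electronic energy above the complex of the two partners at ωB97M-V/def2-TZVP//B3LYP-D3(BJ)/def2-SVP in the gas phase.

How far have the two forming bonds come there? The two forming bonds have made 35% of their change in bond order at the transition state, on average: by that measure (under 40% early, over 60% late) it is early; where it lies on the way, in per cent of the stretch, is another measure.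

Which of the two has come further at that point? At the transition state, C3-C9 is further along than C2-C5.

Do the two bonds change together or one after the other? Along the path C2-C5 lags behind C3-C9. C3-C9 reaches half of its change at 27% of the stretch of the path in which the bonds change, and C2-C5 reaches half of its change at 56% of that stretch. Along the path the bonds change in one stage.

Next, the same two pairs again: C2 with C5, C3 with C9. At 49% of the stretch of the path in which the bonds change the electronic energy at B3LYP-D3(BJ)/def2-SVP in the gas phase is 20.2 kcal/mol above the complex of the two partners, with C2-C5 at 2.57 Å (bond order 0.42), C3-C9 at 1.59 Å (0.86).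

The point at 49% of that stretch is not the path's end: its energy stands 43.9 kcal/mol above the minimum at the product end of the path. The step has a -23.7 kcal/mol reaction energy in electronic energy between the minima at the two ends of the path at B3LYP-D3(BJ)/def2-SVP in the gas phase.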